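Two bonds have to be made in `F/[C:3](=[CH:7]\CCCC[CH:9]=[CH2:8])[CH:1]=[CH2:2]>>F[C:3]1=[CH:1][CH2:2][CH2:8][C@@H:9]2CCCC[C@H:7]21`: C7-C9 and C2-C8. C7-C3, C1-C2 and C9-C8 each drop to a single bond, and C3-C1 rises to a double bond. The step drawn here, read from left to right, is an intramolecular Diels-Alder reaction. The fluorine stays on C3 from start to end. Four methylene groups link C7 to C9 in the open chain, and in the product these six carbons make up a six-membered ring. A second six-membered ring holds C1, C2, C3, C7, C8 and C9, and the two rings share C7-C9.

The saddle point and the minima on both sides were optimised at B3LYP-D3(BJ)/def2-SVP in the gas phase, and the ring fusion at this saddle point is trans. Three further levels enter as single points on those optimised structures. Two questions stay open. How high is the barrier on the way from the open chain to the bicyclic product, and how far does that number differ from one level to the next? And what does the reaction energy come to at each of them?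

Unless the sentence names something else, read every energy as electronic energy at B3LYP-D3(BJ)/def2-SVP in the gas phase and every barrier as measured from the reactant at its lowest located minimum. The three further levels are taken one functional after another, each shift before any barrier.

With B3LYP-D3(BJ)/def2-SVP as the reference, B3LYP/6-31G(d)//B3LYP-D3(BJ)/def2-SVP gives a barrier, counted from the reactant at its lowest located minimum, that is 6.8 kcal/mol higher, in electronic energy in the gas phase. For the next functional in the series, with B3LYP-D3(BJ)/def2-SVP as the reference, PBE0-D3(BJ)/def2-SVP//B3LYP-D3(BJ)/def2-SVP gives a barrier, counted from the reactant at its lowest located minimum, that is 2.0 kcal/mol lower, in electronic energy in the gas phase. For the last of the three, with B3LYP-D3(BJ)/def2-SVP as the reference, ωB97X-D/6-311+G(d,p)//B3LYP-D3(BJ)/def2-SVP gives a barrier, counted from the reactant at its lowest located minimum, that is 5.3 kcal/mol higher, in electronic energy in the gas phase.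

Now the barriers themselves, in the same sequence, beginning from the reference. The climb from the open chain to the saddle point comes out as a barrier that comes to 24.6 kcal/mol above the reactant at its lowest located minimum, in electronic energy at B3LYP-D3(BJ)/def2-SVP in the gas phase. The first single point puts a barrier that comes to 31.4 kcal/mol above the reactant at its lowest located minimum, in electronic energy at B3LYP/6-31G(d)//B3LYP-D3(BJ)/def2-SVP in the gas phase in its place. The second yields a barrier that comes to 22.6 kcal/mol above the reactant at its lowest located minimum, in electronic energy at PBE0-D3(BJ)/def2-SVP//B3LYP-D3(BJ)/def2-SVP in the gas phase. The third closes the series with a barrier that comes to 29.9 kcal/mol above the reactant at its lowest located minimum, in electronic energy at ωB97X-D/6-311+G(d,p)//B3LYP-D3(BJ)/def2-SVP in the gas phase.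

The other end of the path is the bicyclic product, and the second question concerns the whole step from the open chain to it. The reference entry here is a -42.7 kcal/mol reaction energy between the reactant and the product, each at its lowest located minimum, in electronic energy at B3LYP-D3(BJ)/def2-SVP in the gas phase. The same sequence of single points continues with a -37.1 kcal/mol reaction energy between the reactant and the product, each at its lowest located minimum, in electronic energy at B3LYP/6-31G(d)//B3LYP-D3(BJ)/def2-SVP in the gas phase. The next entry for the step is a -53.0 kcal/mol reaction energy between the reactant and the product, each at its lowest located minimum, in electronic energy at PBE0-D3(BJ)/def2-SVP//B3LYP-D3(BJ)/def2-SVP in the gas phase. The series ends with a -45.4 kcal/mol reaction energy between the reactant and the product, each at its lowest located minimum, in electronic energy at ωB97X-D/6-311+G(d,p)//B3LYP-D3(BJ)/def2-SVP in the gas phase.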